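`Cc1cccc([C:2]#[N+:4][S-:6])c1.OC[C:3]#[CH:9]>>Cc1cccc(-[c:2]2[n:4][s:6][c:3](CO)[cH:9]2)c1`

`Cc1cccc([C:2]#[N+:4][S-:6])c1.Cl[C:3]#[CH:9]>>Cc1cccc(-[c:2]2[n:4][s:6][c:3](Cl)[cH:9]2)c1`

Read from left to right, both reactions drawn here are of one class: each is a 1,3-dipolar cycloaddition of a nitrile sulfide to an alkyne.

The single change between the two structures stands on C3 of the alkyne: the hydroxymethyl member has a hydroxymethyl group on that carbon, the chloro member a chlorine atom. C3 is itself a reacting atom, one that gains a bond, and the varied group sits directly on it. The first reactant is the same nitrile sulfide in both members: a benzene ring with a methyl group meta to the substituent carbon C2, which is triple-bonded to N4; N4 bears a formal positive charge and is bonded to S6, which bears a formal negative charge. The second reactant is a terminal alkyne in both members, with its hydrogen on C9 and a triple bond C9-C3. In each reaction two bonds form: C2-C9 joins the nitrile carbon to the hydrogen-bearing end of the alkyne, and S6-C3 joins sulfur to the substituted end. No bond is drawn as breaking; C2-N4 and C9-C3, triple in the reactants, remain as bonds of the new ring. Each product is a five-membered isothiazole ring. Going round it, the ring atoms run C2, N4, S6, C3, C9, with the methylphenyl group on C2, hydrogen on C9 and the varied group on C3.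

Every barrier below is computed at B3LYP-D3(BJ)/def2-SVP in the gas phase; each structure is optimised at B3LYP-D3(BJ)/def2-SVP, and the harmonic frequencies are computed on it at the same level; the zero of both barriers is the separated molecules; at 1.0 kcal/mol or less a gap counts as too close to call; a zero-point-corrected energy holds the electronic energy and the zero-point energy of the harmonic vibrations.

For the hydroxymethyl member the barrier in electronic energy is 5.4 kcal/mol, for the chloro member it is 8.5 kcal/mol; the gap is 3.1 kcal/mol, and the lower barrier is the hydroxymethyl member's.

The barriers in the zero-point-corrected energy are 6.0 kcal/mol for the hydroxymethyl member and 8.8 kcal/mol for the chloro member; between the two lies a gap of 2.8 kcal/mol, the hydroxymethyl member being the lower.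

With the change of the kind of energy the hydroxymethyl member's barrier moves by +0.6 kcal/mol and the chloro member's by +0.3 kcal/mol; the chloro member's barrier less the hydroxymethyl member's makes a gap of +3.1 kcal/mol before the change and of +2.8 kcal/mol after, a move of 0.3 kcal/mol.

Over 312 counted pairs, made of 247 reactions of this class, the sizes of the moves have these medians: 0.4 kcal/mol for a barrier, 0.1 kcal/mol for a gap; for eight of ten gaps the move is 0.3 kcal/mol or less; where the gap is called in electronic energy, in 99 pairs, the order holds in the zero-point-corrected energy in 96, turns in none and is too close to call in 3; the count takes in this pair too.

Turning to a further pair of the class, what the gap is in electronic energy serves as the estimate in the zero-point-corrected energy, and eight of ten stay within 0.3 kcal/mol of that; a barrier by itself moves by 0.4 kcal/mol in the median, at least twice as far as a gap (0.1 kcal/mol); how true the harmonic treatment is lies outside these numbers.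

For this pair the gap's move is 0.3 kcal/mol: within the 0.3 kcal/mol that covers eight cases of ten; the hydroxymethyl member has the lower barrier in electronic energy and in the zero-point-corrected energy alike: the order holds.

How often such an estimate holds was counted on some computed cases of the class; for further cases it may hold less often.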